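As drawn in `FC(F)C1(C(F)F)CC[C:7](=[O+:6][O-:3])CC1>>FC(F)C1(C(F)F)CC[C:7]2(CC1)[O:3][O:6]2`, C7 carries two methylene groups of a six-membered carbocycle and, outside that ring, the chain of O6 and O3. The step drawn here, read from left to right, is a closure of a carbonyl oxide to a dioxirane. In the reactant, `[O-:3][O+:6]=[C:7]1CCC(C(F)F)(C(F)F)CC1`, C7 is double-bonded to O6, which bears a formal positive charge, and O6 is singly bonded to the terminal O3, which bears a formal negative charge. The carbon across the carbocycle from C7 holds two difluoromethyl groups, and neither C7 nor either oxygen bears a hydrogen. In this step the terminal oxygen O3 bonds to C7: C7-O3 forms, and C7-O6 drops to a single bond. The product, `FC(F)C1(C(F)F)CC[C:7]2(CC1)[O:3][O:6]2`, holds a new three-membered ring of one carbon and two oxygens, spiro-joined to the carbocycle. C7 now bears both O3 and O6, each oxygen has two single bonds, and the formal charges are gone. In this class one molecule passes through the saddle point; its barriers here are measured from the reactant at its lowest located minimum, at B3LYP-D3(BJ)/def2-SVP, gas phase, on that level's own geometries and harmonic frequencies. The zero-point energy is the vibrational energy left at absolute zero; the saddle point's share less the starting point's is added to the electronic barrier. This step's barrier goes from 23.3 kcal/mol in electronic energy to 22.3 kcal/mol with zero-point energy: by -1.0 kcal/mol. The class is counted over 32 steps: their median correction is -0.9 kcal/mol, and four in five of them fall between -1.4 kcal/mol and -0.7 kcal/mol; the step told here lies inside that range. With only the electronic barrier of a further step in hand: take off 0.9 kcal/mol, keep 0.5 kcal/mol as margin; at least four of five counted steps lay inside. Here: 22.4 kcal/mol with the median correction, 22.3 kcal/mol by the calculation: 0.1 kcal/mol apart, inside the margin.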